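What sits at the reacting atoms in `C=[CH:7][N:4](O)[CH2:9][NH:1]C>>O[N:4]=[CH2:9].C=[CH:7][NH:1]C`? On N4 you find a hydroxyl group and a vinyl group, attached through C7; on N1 you find a methyl group and one hydrogen; and C9 is a methylene carbon bridging the two nitrogens. In this step, as in every member of its class, a carbon-nitrogen bond forms, two carbon-nitrogen bonds break and a carbon-nitrogen single bond becomes a double bond; the members are steps that start from one molecule, all from a public data set and recomputed here. Membership goes by the changing bonds and by which of them share an atom, not by what else the molecule bears; the largest member has 10 non-hydrogen atoms. What is the starting molecule? It is a neutral open chain with no ring, and its two nitrogens are linked only through C9. N4 carries no hydrogen. Which bonds change, and between which atoms? N1-C7 forms, N4-C7 breaks and C9-N1 breaks, while C9-N4 rises to a double bond. Which atoms make up the saddle point's ring? N1, C7, N4 and C9, the reacting atoms, form a ring of four atoms at the transition state. What comes out of the step? You get two neutral molecules. One is the oxime of formaldehyde, `[CH2:9]=[N:4]O`, in which N4 bears its hydroxyl group and a new double bond to C9, now a methylene end. The other, `C=[CH:7][NH:1]C`, is a secondary amine, in which N1 bears the vinyl group through a new bond to C7, alongside its methyl group and its hydrogen. Electronic energies in the gas phase, barriers from the minimum at the reactant end of the path; both levels on geometries from B3LYP-D3(BJ)/def2-SVP. -0.9 kcal/mol: by so much this step's barrier moves from B3LYP/def2-SVP, 66.6 kcal/mol, to B3LYP-D3(BJ)/def2-SVP, 65.7 kcal/mol. For that change the class's median is -0.7 kcal/mol over 162 steps computed alike; eight of ten lie between -1.6 kcal/mol and +0.2 kcal/mol; this step lies inside that span. Here the allowance outweighs the class's median move, -0.7 kcal/mol; the barrier at B3LYP-D3(BJ)/def2-SVP of a next step computed alike is estimated by its barrier at B3LYP/def2-SVP with the class's median added, give or take 0.9 kcal/mol: in the class itself that held for eight of ten or more of the steps. With nothing added this step's barrier at B3LYP/def2-SVP lies 0.9 kcal/mol from the one at B3LYP-D3(BJ)/def2-SVP; the class's median brings it to 65.9 kcal/mol, which is 0.2 kcal/mol off: within the allowance. The 162 steps counted include this step.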